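In `O=C(C(F)(F)F)[C:8]1=[CH:4][CH2:3][CH2:2]1>>O=C(C(F)(F)F)[C:8]([CH:4]=[CH2:3])=[CH2:2]`, one group sits on the reacting carbons: C8 carries a ketone carbonyl, and the carbonyl carbon in turn carries a trifluoromethyl group. C4, the partner of C8 in the ring double bond, bears one hydrogen. C3 and C2 are methylene carbons with two hydrogens each, and neither bears any other group. The carbonyl carbon, its oxygen and the three fluorine atoms stand outside the list of atoms whose bonds change, so the group enters this account as a substituent on C8 and as nothing else.

The reactant `O=C(C1=CCC1)C(F)(F)F` holds a ring of four carbons, with one double bond in the ring and one single bond joining the two methylene carbons. The carbonyl stands directly on the ring, at a carbon of that double bond.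

The step drawn here, read from left to right, is an electrocyclic ring opening of a cyclobutene.

One bond breaks: C3-C2, the single bond between the two methylene carbons. This bond bears no group itself. Its atom C2 is bonded to the substituted C8, and its atom C3 is bonded to C4, which carries hydrogen. C3-C4 rises to a double bond. C8-C2 rises to a double bond. C4-C8 drops to a single bond. No hydrogen changes its carbon, and no atom enters or leaves, so reactant and product are isomers.

The product is the diene `[CH2:3]=[CH:4][C:8](=[CH2:2])C(=O)C(F)(F)F`. Its four former ring carbons now form an open chain in the order C2, C8, C4, C3, and both ends of that chain are methylene groups. C8 keeps its carbonyl and stands as an inner carbon of the diene, with the ketone attached there. C4, the other inner carbon, keeps its hydrogen.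

The drawings give the two ends of the step and stop there. How far has C3-C2 come at the saddle point, and where does this step stand among others of its class?

At B3LYP-D3(BJ)/def2-SVP in the gas phase: electronic energies, counted from the minimum at the reactant end of the path; a bond's progress is the share made of its change in Wiberg bond order between the path's two ends. 34.1 kcal/mol is the barrier, -4.3 kcal/mol the reaction energy. At the saddle point C3-C2 measures 2.15 Å (bond order 0.60). 43%: so far the breaking bond has come at the saddle point; over 210 steps of the class, computed alike, the median is 45%, and the middle eight tenths run from 41% to 49%: this step lies inside that span. Of these steps the half with a reaction energy of -9.5 kcal/mol or under has its saddle points at a median of 46%, the other half at 43%: 3 points apart, the more downhill half the further along, but step by step no tie bears it out (a correlation of +0.08 between reaction energy and progress): in this class the two halves do not part clearly; this step is of the less downhill half. Taken class by class, 87 classes computed alike: the classes' saddle points lie at a median of 27% in the third with the most downhill median reaction energies (-107.9 kcal/mol to -31.5 kcal/mol), 39% in the middle third, 51% in the third at the uphill end (-9.5 kcal/mol to +39.7 kcal/mol); this step's class, at -9.5 kcal/mol, belongs to the last third; for related steps textbooks know this direction, the more downhill the earlier the saddle point, as the Hammond postulate; inside this step's own class, as said, the halves do not show it. In this step's class the bonds have come within 4 points of the class's median in eight of ten or more of the steps: so much to allow for on a next step of the class.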